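In `Fc1cccc([C:6](=[O:3])[N-:4][N+:8]#[C:9]c2ccccc2)c1>>Fc1cccc(-[c:6]2[o:3][c:9](-c3ccccc3)[n:8][n:4]2)c1`, a meta-fluorophenyl group sits on the carbonyl carbon C6 and a plain phenyl group sits on C9, the carbon at the end of the chain. These two rings stand at opposite ends of the reacting unit, and each stays attached to its own carbon through the step. C6 carries the carbonyl oxygen O3 and is also joined to N4, which bears a formal negative charge as drawn. N4 is joined to N8, which bears a formal positive charge and holds C9 by a triple bond. Read along the chain, the atoms run O3, C6, N4, N8, C9, and the two ends of that chain are an oxygen and a carbon. The reactant is thus a neutral molecule with two neighbouring formal charges of opposite sign, whereas the product as drawn has no formal charge at all.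

Where does the chain close? The step joins its two ends, O3 and C9. One bond forms and none breaks, so everything else that changes is the order of bonds already present. The carbonyl double bond becomes a single bond, the carbon-nitrogen bond next to it becomes a double bond, and the triple bond becomes a double bond. The product as drawn is a five-membered ring of two carbons, two nitrogens and one oxygen, with the two nitrogens as neighbours and the oxygen between the two carbons. Each of those ring carbons keeps its aryl group. How high is the saddle point between these two structures?

No structure was relaxed in a solvent: each number there rests on single points at the gas-phase geometries and is set against the gas phase; energies are electronic, at B3LYP-D3(BJ)/def2-SVP, the barrier counted from the minimum at the reactant end of the path; 0.5 kcal/mol or less counts as about the same. For this step the calculation finds a barrier of 6.6 kcal/mol in the gas phase. The conductor-like model raises the barrier by 1.6 kcal/mol in acetonitrile and raises it by 0.9 kcal/mol in toluene. SMD raises the barrier by 1.8 kcal/mol in acetonitrile and raises it by 1.5 kcal/mol in toluene. For toluene SMD leaves the barrier 0.6 kcal/mol above the conductor-like model's, the larger of the two gaps between the models. The charges are IAO charges. The labelled atoms are, as drawn, the carbonyl carbon C6, its oxygen O3, the negatively charged nitrogen N4, the positively charged nitrogen N8 and the phenyl-bearing carbon C9; at them the new bond C9-O3 forms, N4-C6 rises to a double bond, C9-N8 drops to a double bond and C6-O3 drops to a single bond. The labelled atoms bear about as much charge, whatever its sign, at the transition state as at the reactant end of the path. In every 100 steps computed alike whose labelled atoms bear about as much charge, signs aside, at the transition state, acetonitrile in the conductor-like model lowers the barrier in 46, raises it in 18 and leaves it about the same in 36: this step belongs to the 18 with the higher barrier; in SMD acetonitrile raises this step's barrier.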